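A: Start with what stays put. The indole, the oxadiazole ring, the pyridine ring and the bipyridine ligand all come through this step whole, and the methylene bridge still joins the indole to the oxadiazole. Here is the step: `c1ccc2c(Cc3nnc(Nc4nccc[c:4]4[Br:3])o3)c[nH]c2c1.[Cu:1]<-1(<-[n]2ccc(cc2-c2[n]1ccc(c2)C(C)(C)C)C(C)(C)C)[O:2]C>>[Cu:1]<-1([O:2]C)([Br:3])([c:4]2cccnc2Nc2oc(nn2)Cc2c[nH]c3ccccc32)<-[n]2ccc(C(C)(C)C)cc2-c2cc(cc[n]12)C(C)(C)C`

B: What kind of step do we have here?

A: The step is the cleavage of an aryl-halogen bond at a neutral copper complex, an oxidative addition.

B: Good, go on.

A: OrbMol v2 (a neural network potential) gave both energies and geometries.

B: Read the metal for me first. What sits on it?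

A: In the starting complex Cu1 holds di-tert-butylbipyridine and methoxide. Both ring nitrogens of the bipyridine lend electrons to Cu1 on either side of the step, and each ring bears a tert-butyl group.

B: And the other partner, which atoms move there?

A: It is a bromopyridine. Br3 sits on C4, and the ring carbon next to C4 carries the amine that links the pyridine to the oxadiazole. As the drawing has it, Cu1-C4 and Cu1-Br3 form, and C4-Br3 breaks.

B: The drawing gives us bonds and leaves the rest open. Do the partners count as one complex at the outset, or as separate molecules?

A: The two drawn molecules make up a single complex at the start.

B: Does the bromopyridine already hold on to Cu1 there?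

A: At the start the aryl halide lies beside the complex and is not bound to Cu1, so the barrier holds its whole approach.

B: Which spin state do we follow?

A: All three points were calculated with paired spins, as a singlet.

B: Then walk me along the path. How far does the breaking bond stretch?

A: C4-Br3 runs from 1.89 Å through 2.29 Å at the saddle to 2.87 Å.

B: How does the copper take up the carbon and the bromine?

A: Cu1-C4 is 1.95 Å at the transition state and 1.89 Å in the second minimum. Cu1-Br3 moves from 2.39 Å at the saddle point to 2.33 Å in the second minimum.

B: Does O2 keep its place on Cu1 through all this?

A: Cu1-O2 is 1.96 Å at the saddle point and 1.90 Å in the second minimum.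

B: What about the angles at the metal?

A: The angle C4-Cu1-Br3 is 63° at the saddle point and 85° in the second minimum. At the saddle point the angle O2-Cu1-C4 is 98°, in the second minimum 87°.

B: Now the energies.

A: OrbMol v2 was fitted to ωB97M-V/def2-TZVPD, and a small network trained at this level on similar steps corrected the electronic energies.

B: Counted from which point, and what does the path demand?

A: Values are gas-phase electronic energy, counted from the starting form, if nothing else is said. The step demands a climb of 25.5 kcal/mol in electronic energy to the saddle point and an activation barrier of 25.0 kcal/mol in free energy (298 K, one atmosphere, Grimme's treatment of low modes). Just one starting arrangement and conformer of the partners was followed.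

B: And where does the path end?

A: The second minimum sits 20.4 kcal/mol above the first in electronic energy. That leaves 5.1 kcal/mol in electronic energy for the reverse step.

B: And in free energy?

A: The free energy of the step at 298 K comes to 19.4 kcal/mol. Thermal terms stem from the uncorrected potential.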